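`CCC(CC)Nc1cc(C)[n:10][c:9]2n1n[c:6]([CH3:5])[c:1]2-[c:7]1[cH:3]nc(N(C)C)c[c:4]1[CH3:2]`

How high is the barrier for turning about C7-C1? I go to the drawing. Here is the molecule: `CCC(CC)Nc1cc(C)[n:10][c:9]2n1n[c:6]([CH3:5])[c:1]2-[c:7]1[cH:3]nc(N(C)C)c[c:4]1[CH3:2]`. C7 sits in a pyridine ring. C1 sits in a pyrazole ring, fused to a pyrimidine ring through C9 and a bridging nitrogen. The pyridine carries a dimethylamino group opposite C7. The pyrimidine carries a methyl group beside N10 and, on its other side, an amino group tied to the middle carbon of a pentyl chain. I set those groups aside and look at the axis.

The step is a biaryl-type turn through the plane. Of the four atoms beside the axis, C3 bears a hydrogen, C4 bears a methyl group, C9 belongs to a fused ring and C6 bears a methyl group. H2 and H5 are hydrogens of those methyl groups, H3 is the hydrogen on C3, and N10 is the ring nitrogen bonded to C9.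

Which atoms meet when the rings line up? How far do the ring planes turn? How tight do the contacts get? Does the axis bond stretch? Does the angle at C7 open?

I take the shape first. In the flat form C4 lines up with C9, and C3 with C6. A second flat form, C4 beside C6, was left out. The angle between the two ring planes is about 55° in the form it leaves, 0° at the transition state and about 55° in the form it reaches. The torsion angle C4-C7-C1-C6 measures 180° at the transition state. At the transition state H2···N10 is down to 2.43 Å. At the transition state H3···H5 is down to 1.98 Å. At the transition state C7-C1 comes to 1.50 Å; it is 1.47 Å in the form it leaves and 1.47 Å in the form it reaches. The angle C4-C7-C1 reads 129° at the transition state, against 123° in the form it leaves and 123° in the form it reaches.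

Now I turn to the energies. Gas phase and electronic energy hold throughout, and the start of the turn is the zero; a free energy is named as such. The numbers come from OrbMol v2, a neural network potential that learned from ωB97M-V/def2-TZVPD calculations; only one starting conformer was followed. 0.0 kcal/mol in electronic energy parts the two ends, which count as level. The free energy of the step comes to -0.3 kcal/mol. My answer to the opening question is a 12.4 kcal/mol barrier in electronic energy, and beside it I write a free energy barrier of 14.5 kcal/mol at 298 K, low modes after Grimme.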